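Take the reaction as drawn, `O=c1o[cH:8][cH:3][cH:5][cH:2]1.C/[CH:6]=[CH:9]/C(F)(F)F>>C[C@H:6]1[C@H:2]2C(=O)O[C@H:8]([CH:3]=[CH:5]2)[C@@H:9]1C(F)(F)F`, and read off what sits on the reacting atoms. In the ring, C2 stands next to the carbonyl carbon, and C8 is bonded to the ring oxygen. On the other molecule, C6 carries the methyl group and C9 carries the trifluoromethyl group. Which bonds must form? C2-C6 and C8-C9 are the two new bonds, so the methyl-bearing carbon ends up joined to the carbon beside the carbonyl, and the carbon with the trifluoromethyl group to the carbon beside the ring oxygen. Meanwhile C6-C9, C2-C5 and C3-C8 drop to single bonds and C5-C3 rises to a double bond.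

The step drawn here, read from left to right, is a Diels-Alder reaction of a 2-pyrone with an alkene.

Where was the geometry found? The saddle point and the minima on both sides were optimised at B3LYP-D3(BJ)/def2-SVP in the gas phase, and every other level you meet here is a single point on those geometries. Two questions are open. How high is the barrier at each level, and how far apart do the levels put it? Energies are given in electronic energy at B3LYP-D3(BJ)/def2-SVP in the gas phase, unless something else is named, and a barrier is counted from the separated molecules.

Start at the geometry's own level. The calculation finds a 14.5 kcal/mol barrier above the separated molecules, in electronic energy at B3LYP-D3(BJ)/def2-SVP in the gas phase. For the step as a whole, you have a reaction energy of -27.0 kcal/mol between the separate, relaxed molecules of the two sides, in electronic energy at B3LYP-D3(BJ)/def2-SVP in the gas phase.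

Now keep the functional and swap the basis set. What comes out? On the same geometries you get a 14.3 kcal/mol barrier above the separated molecules, in electronic energy at B3LYP-D3(BJ)/6-31G(d)//B3LYP-D3(BJ)/def2-SVP in the gas phase. Between the two sides you find a reaction energy of -27.1 kcal/mol between the separate, relaxed molecules of the two sides, in electronic energy at B3LYP-D3(BJ)/6-31G(d)//B3LYP-D3(BJ)/def2-SVP in the gas phase. Going from B3LYP-D3(BJ)/def2-SVP to B3LYP-D3(BJ)/6-31G(d)//B3LYP-D3(BJ)/def2-SVP, in electronic energy in the gas phase, moves the barrier, counted from the separated molecules, by 0.2 kcal/mol, which counts as about the same.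

The next level stays on that basis set. How high is the barrier now? Here the step has a 25.8 kcal/mol barrier above the separated molecules, in electronic energy at B3LYP/6-31G(d)//B3LYP-D3(BJ)/def2-SVP in the gas phase. The two sides come with a reaction energy of -16.9 kcal/mol between the separate, relaxed molecules of the two sides, in electronic energy at B3LYP/6-31G(d)//B3LYP-D3(BJ)/def2-SVP in the gas phase. Going from B3LYP-D3(BJ)/def2-SVP to B3LYP/6-31G(d)//B3LYP-D3(BJ)/def2-SVP, in electronic energy in the gas phase, raises the barrier, counted from the separated molecules, by 11.3 kcal/mol.

Still on that basis set, another functional comes in. What do you find? The saddle point sits at a 14.3 kcal/mol barrier above the separated molecules, in electronic energy at M06-2X/6-31G(d)//B3LYP-D3(BJ)/def2-SVP in the gas phase. The product side brings a reaction energy of -34.3 kcal/mol between the separate, relaxed molecules of the two sides, in electronic energy at M06-2X/6-31G(d)//B3LYP-D3(BJ)/def2-SVP in the gas phase. Going from B3LYP-D3(BJ)/def2-SVP to M06-2X/6-31G(d)//B3LYP-D3(BJ)/def2-SVP, in electronic energy in the gas phase, moves the barrier, counted from the separated molecules, by 0.2 kcal/mol, which counts as about the same.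

Next comes the same functional with another basis set. You now read a 16.2 kcal/mol barrier above the separated molecules, in electronic energy at M06-2X/6-311+G(d,p)//B3LYP-D3(BJ)/def2-SVP in the gas phase. Alongside it stands a reaction energy of -30.6 kcal/mol between the separate, relaxed molecules of the two sides, in electronic energy at M06-2X/6-311+G(d,p)//B3LYP-D3(BJ)/def2-SVP in the gas phase. Going from B3LYP-D3(BJ)/def2-SVP to M06-2X/6-311+G(d,p)//B3LYP-D3(BJ)/def2-SVP, in electronic energy in the gas phase, raises the barrier, counted from the separated molecules, by 1.7 kcal/mol.

A further functional with yet another basis set closes the round. What does it give? The same saddle point has a 16.4 kcal/mol barrier above the separated molecules, in electronic energy at PBE0-D3(BJ)/def2-TZVP//B3LYP-D3(BJ)/def2-SVP in the gas phase. For the two sides there is a reaction energy of -30.2 kcal/mol between the separate, relaxed molecules of the two sides, in electronic energy at PBE0-D3(BJ)/def2-TZVP//B3LYP-D3(BJ)/def2-SVP in the gas phase. Going from B3LYP-D3(BJ)/def2-SVP to PBE0-D3(BJ)/def2-TZVP//B3LYP-D3(BJ)/def2-SVP, in electronic energy in the gas phase, raises the barrier, counted from the separated molecules, by 1.9 kcal/mol.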